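Look first at what sits on the reacting atoms in `N#CC[N:3]=[N+:1]=[N-:5].C[C:4](C)=[CH:6]C(=O)C(F)(F)F>>C[C:4]1(C)[N:3](CC#N)[N:1]=[N:5][C@H:6]1C(=O)C(F)(F)F`. N3 carries a cyanomethyl group, and N5 is the bare end of the azide. C4 carries two methyl groups. C6 carries one hydrogen and a carbonyl group, and that carbonyl group bears a trifluoromethyl group. N3-C4 forms, and N5-C6 forms. The product as drawn holds a ring of five atoms.

As drawn, from left to right, this step is a 1,3-dipolar cycloaddition of an azide to an alkene.

Before any calculation, a synthetic chemist wants to know how hard this will be. The forecaster mistakenly reasoned that the carbonyl group should leave C6 the electron-poor end of the alkene, when that end is really the far carbon, C4. It also mistook N5 for the nucleophilic end of the azide, which is really the substituted nitrogen N3, and reasoned from these premises that N5 should pair well with C6. The cyanomethyl group was expected to dampen the azide a little, and the carbonyl group on the alkene was expected to make up for it. The two methyl groups on C4 were expected to hinder the approach of N3. The forecaster also thought that the azide must bend, which should add to the cost. For the overall energy, the forecaster argued that trading two pi bonds for two sigma bonds should release a good deal. The weak nitrogen-nitrogen single bond in the product should give some of that back. So should the lost conjugation of the ketone and the compression at the carbon with two methyl groups.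

Now for the numbers, and what follows is electronic energy at ωB97M-V/def2-TZVP on geometries from B3LYP-D3(BJ)/def2-SVP in the gas phase, with each barrier counted from the separated molecules, wherever nothing else is named.

The step has to clear an 18.2 kcal/mol barrier at ωB97M-V/def2-TZVP//B3LYP-D3(BJ)/def2-SVP in the gas phase, in electronic energy, above the separated molecules. The blind forecast of 18.0 kcal/mol for the barrier in electronic energy above the separated molecules at ωB97M-V/def2-TZVP//B3LYP-D3(BJ)/def2-SVP in the gas phase turned out 0.2 kcal/mol too low, which counts as a hit.

A chemist still has to ask which barrier is meant, so take the kinds of energy one at a time. With zero-point energy the ladder shows a 19.3 kcal/mol barrier at ωB97M-V/def2-TZVP//B3LYP-D3(BJ)/def2-SVP in the gas phase, in electronic energy with zero-point energy, above the separated molecules. For enthalpy the step shows an 18.7 kcal/mol barrier at ωB97M-V/def2-TZVP//B3LYP-D3(BJ)/def2-SVP in the gas phase, in enthalpy, above the separated molecules.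

The figure that goes into a rate is the gap between the transition state and the starting molecules at a chosen temperature and standard state.

The harmonic treatment gives a 32.6 kcal/mol barrier at ωB97M-V/def2-TZVP//B3LYP-D3(BJ)/def2-SVP in the gas phase, in free energy (harmonic, 1 atm), above the separated molecules. Treating the low modes differently gives a 33.5 kcal/mol barrier at ωB97M-V/def2-TZVP//B3LYP-D3(BJ)/def2-SVP in the gas phase, in free energy (low modes after Grimme, 1 atm), above the separated molecules. The other standard state brings a 30.7 kcal/mol barrier at ωB97M-V/def2-TZVP//B3LYP-D3(BJ)/def2-SVP in the gas phase, in free energy (harmonic, 1 M), above the separated molecules, and beside it stands a 31.6 kcal/mol barrier at ωB97M-V/def2-TZVP//B3LYP-D3(BJ)/def2-SVP in the gas phase, in free energy (low modes after Grimme, 1 M), above the separated molecules.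

That leaves where the step leads.

The path closes with a reaction energy of -19.1 kcal/mol at ωB97M-V/def2-TZVP//B3LYP-D3(BJ)/def2-SVP in the gas phase, in electronic energy, between the minima at the two ends of the path. The calculation also has a reaction energy of -13.5 kcal/mol at B3LYP-D3(BJ)/def2-SVP in the gas phase, in electronic energy, between the minima at the two ends of the path. The step delivers a reaction energy of -24.8 kcal/mol at ωB97M-V/def2-TZVP//B3LYP-D3(BJ)/def2-SVP in the gas phase, in electronic energy, between the separate, relaxed molecules of the two sides. The blind forecast of -25.0 kcal/mol for the reaction energy in electronic energy between the separate, relaxed molecules of the two sides at ωB97M-V/def2-TZVP//B3LYP-D3(BJ)/def2-SVP in the gas phase turned out 0.2 kcal/mol too low, which counts as a hit.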